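`[N-:7]=[N+:4]=[O:1].CN(C)C(=O)[CH:6]=[C:8](C)C>>CN(C)C(=O)[C@H:6]1[N:7]=[N:4][O:1][C:8]1(C)C`

`[N-:7]=[N+:4]=[O:1].CCOC(=O)[CH:6]=[C:8](C)C>>CCOC(=O)[C@H:6]1[N:7]=[N:4][O:1][C:8]1(C)C`

Taken from left to right as drawn, the one reaction is a 1,3-dipolar cycloaddition of nitrous oxide to an alkene and so is the other.

The dimethylcarbamoyl member and the ethoxycarbonyl member share one left-hand partner, nitrous oxide, a chain of N7, N4 and O1 drawn with a negative formal charge on N7 and a positive one on N4. The second left-hand molecule of each member is an alkene with the double bond C8-C6; C8 carries two methyl groups, and C6 carries one hydrogen and a carbonyl group. On the right-hand side of each stands a single molecule, a five-membered ring of C6, N7, N4, O1 and C8, with no formal charges. The right-hand side has two bonds that the left-hand side lacks, O1-C8 and N7-C6. O1-N4 drops to a single bond, and C8-C6 drops to a single bond. One group is changed: the dimethylcarbamoyl member has a carbonyl carbon bearing a nitrogen with two methyl groups, and the ethoxycarbonyl member has a carbonyl carbon bearing an oxygen with an ethyl group. On both sides of each reaction, this group sits directly on C6, an atom whose bonds change: at one end of the double bond in the alkene, and between N7 and C8 in the ring.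

Which member has the lower, that is the more negative, reaction energy is said only for differences above 1.0 kcal/mol; both reaction energies are defined alike: the difference between the separate, relaxed molecules of the two sides, with the left-hand side subtracted; the structures of reactants and products were optimised once, in the gas phase, and both media use them; the level B3LYP-D3(BJ)/def2-SVP and electronic energy are common to the four reaction energies.

For the reaction energy in the gas phase the calculation returns -6.2 kcal/mol for the dimethylcarbamoyl member and -3.1 kcal/mol for the ethoxycarbonyl member; the difference comes to 3.1 kcal/mol, and the lower value belongs to the dimethylcarbamoyl member.

In a conductor-like polarizable continuum model of toluene the reaction energy of the dimethylcarbamoyl member is -6.3 kcal/mol and that of the ethoxycarbonyl member -4.3 kcal/mol; the difference comes to 2.0 kcal/mol, and the lower value belongs to the dimethylcarbamoyl member.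

Run the ethoxycarbonyl member's reaction forwards and the dimethylcarbamoyl member's backwards, on paper: the energy of that exchange is the ethoxycarbonyl member's reaction energy less the dimethylcarbamoyl member's.

Between the gas phase and the conductor-like model of toluene the shifts in reaction energy are -0.1 kcal/mol for the dimethylcarbamoyl member, -1.2 kcal/mol for the ethoxycarbonyl member; with its sign, the difference is +3.1 kcal/mol before and +2.0 kcal/mol after the change, 1.1 kcal/mol apart.

Within the class (104 counted pairs from 119 reactions), by size, reaction energies shift by 0.9 kcal/mol in the median and differences change by 0.3 kcal/mol; eight in ten differences change by no more than 0.6 kcal/mol; for the 76 pairs that can be ranked in the gas phase, the ranking in the conductor-like model of toluene is the same in 68, reversed in none and too close to call in 8; this pair was itself counted.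

In the case of one more pair from this class, carry the difference in the gas phase over unchanged; eight times out of ten the difference in the conductor-like model of toluene lies within 0.6 kcal/mol of that; the lower member stays the lower in 68 of 76 pairs that can be ranked; for a single reaction energy the median shift is 0.9 kcal/mol, two times the difference's 0.3 kcal/mol or more; whether the continuum model is right in itself, these counts do not say.

Held against that rule, this pair's difference changes by 1.1 kcal/mol, outside the rule's 0.6 kcal/mol; in the gas phase as in the conductor-like model of toluene, the lower reaction energy belongs to the dimethylcarbamoyl member.

How often such an estimate holds was counted on some computed cases of the class; for further cases it may hold less often.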